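What exactly is "the barrier" of this step, when one saddle point can be quoted as several numbers?

Let us start with the drawing: `CC(C)(C)[N+:8](=[CH2:1])[O-:7].CC(=O)[C:2]#[CH:5]>>CC(=O)[C:2]1=[CH:5][CH2:1][N:8](C(C)(C)C)[O:7]1`. On the first molecule, a tert-butyl group sits on N8, which carries the positive charge. O7 is bonded to N8 and carries the negative charge, and C1 is a methylene end double-bonded to N8. On the second molecule, an acetyl group sits on C2, while C5 is the terminal alkyne carbon with its one hydrogen. The new bonds C1-C5 and O7-C2 form, C1-N8 drops to a single bond, C2-C5 drops from a triple to a double bond, and the product holds a five-membered ring.

The step drawn here, read from left to right, is a 1,3-dipolar cycloaddition of a nitrone to an alkyne.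

From these structures the forecaster reasoned that the nitrone would donate into an alkyne polarised by its acetyl group. It judged that joining O7 to C2 and C1 to C5 would be the less favourable electronic match, and that the tert-butyl group on N8 would add to the cost. That mismatch should raise the barrier. For the reaction energy, the forecaster argued that two pi bonds would be traded for two new sigma bonds. The weak nitrogen-oxygen bond and the new ring should temper that gain, but the forecaster expected a downhill step.

Every barrier below belongs to one saddle point, and what differs is the quantity counted. Here is our convention: unless something else is named, an energy here is an electronic energy at ωB97M-V/def2-TZVP on geometries from B3LYP-D3(BJ)/def2-SVP in the gas phase and a barrier is counted from the separated molecules. The calculation gives a barrier of 7.5 kcal/mol at ωB97M-V/def2-TZVP//B3LYP-D3(BJ)/def2-SVP in the gas phase, in electronic energy, above the separated molecules.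

The blind forecast of 17.0 kcal/mol for the barrier in electronic energy above the separated molecules at ωB97M-V/def2-TZVP//B3LYP-D3(BJ)/def2-SVP in the gas phase was 9.5 kcal/mol too high.

The zero-point term comes next, and with it the step has a barrier of 8.8 kcal/mol at ωB97M-V/def2-TZVP//B3LYP-D3(BJ)/def2-SVP in the gas phase, in electronic energy with zero-point energy, above the separated molecules. Now enthalpy: going from electronic energy to enthalpy at B3LYP-D3(BJ)/def2-SVP in the gas phase moves the barrier, counted from the separated molecules, by 0.8 kcal/mol: the two values count as about the same.

The free energy of activation is the free-energy difference between the transition state and the starting molecules, the quantity that enters a rate expression.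

The harmonic treatment yields a barrier of 21.2 kcal/mol at ωB97M-V/def2-TZVP//B3LYP-D3(BJ)/def2-SVP in the gas phase, in free energy (harmonic, 1 atm), above the separated molecules. With the low modes after Grimme, the step has a barrier of 22.0 kcal/mol at ωB97M-V/def2-TZVP//B3LYP-D3(BJ)/def2-SVP in the gas phase, in free energy (low modes after Grimme, 1 atm), above the separated molecules. The standard state is the remaining choice. At its other setting, the harmonic treatment has a barrier of 19.3 kcal/mol at ωB97M-V/def2-TZVP//B3LYP-D3(BJ)/def2-SVP in the gas phase, in free energy (harmonic, 1 M), above the separated molecules. The treatment after Grimme, at that setting, has a barrier of 20.1 kcal/mol at ωB97M-V/def2-TZVP//B3LYP-D3(BJ)/def2-SVP in the gas phase, in free energy (low modes after Grimme, 1 M), above the separated molecules.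

Where does the step lead? The path ends with a reaction energy of -45.8 kcal/mol at ωB97M-V/def2-TZVP//B3LYP-D3(BJ)/def2-SVP in the gas phase, in electronic energy, between the minima at the two ends of the path. The same ends also show a reaction energy of -43.6 kcal/mol at B3LYP-D3(BJ)/def2-SVP in the gas phase, in electronic energy, between the minima at the two ends of the path. The two sides have a reaction energy of -53.4 kcal/mol at ωB97M-V/def2-TZVP//B3LYP-D3(BJ)/def2-SVP in the gas phase, in electronic energy, between the separate, relaxed molecules of the two sides.

The blind forecast of -39.0 kcal/mol for the reaction energy in electronic energy between the separate, relaxed molecules of the two sides at ωB97M-V/def2-TZVP//B3LYP-D3(BJ)/def2-SVP in the gas phase was 14.4 kcal/mol too high.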